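The bonds to break in `C[N:5]1[C:9](=[O:3])[C:8](=O)[C:1](CC#N)=[C:7]1C(F)(F)F>>C/[N:5]=[C:7](\C(F)(F)F)[C:1](CC#N)=[C:8]=O.[C-:9]#[O+:3]` are N5-C9 and C9-C8, and the drawing has no new bond to make between atoms that start apart. As drawn, from left to right, this step is a loss of carbon monoxide from a pyrrole-2,3-dione to an imidoylketene. The starting material is a five-membered ring of N5, C9, C8, C1 and C7. N5 carries a methyl group and is joined to C9 and C7. C9 is a carbonyl carbon with O3 as its oxygen, and it is bonded to C8, another carbonyl carbon. C1 carries a methylene with a cyano group at its end, and C1-C7 is drawn as the double bond of the ring. C7 carries the trifluoromethyl group. Cutting N5-C9 and C9-C8 takes C9 and O3 out of the ring as one small molecule, and the C9-O3 double bond rises to a triple bond, drawn with a formal minus charge on C9 and a formal plus charge on O3. In the open chain left behind, N5-C7 rises to a double bond, an imine linkage. C1-C7 drops to a single bond. C8-C1 rises to a double bond, and C8, with its double bond to its oxygen, is the central carbon of the ketene. The barriers told here are electronic energies, all at B3LYP-D3(BJ)/def2-SVP; barriers are heights above the reactant at its lowest located minimum; the geometries are those optimised in the gas phase, and a solvent model enters by single-point energies on them. The barrier of this step is 50.2 kcal/mol in the gas phase, 52.3 kcal/mol in a conductor-like polarizable continuum model of toluene: the change of medium shifts the barrier by +2.1 kcal/mol. With 245 steps of this class counted, the median shift of the barrier is +2.8 kcal/mol; eight of ten lie between +2.1 kcal/mol and +3.2 kcal/mol; this step belongs to those counted and lies at the lower edge of that span. When a further step of the class is taken up, the class's rule gives that step's barrier in the conductor-like model of toluene as the one in the gas phase plus 2.8 kcal/mol; the margin that goes with the estimate is 0.7 kcal/mol, the farthest that the span runs from its median; such a margin leaves the continuum model's own error aside. Taking this step as the case, 50.2 kcal/mol plus 2.8 kcal/mol is 53.0 kcal/mol, beside 52.3 kcal/mol computed in the conductor-like model of toluene, and that leaves 0.7 kcal/mol, inside the margin; with nothing added the gap would be 2.1 kcal/mol.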